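Take the reaction as drawn: `[C@@H]1(OC(C)(O[C@@H]1Cc1nc2cc([N+](=O)[O-])ccc2[n:4]c1)C)C(OC)OC.C(=C)[CH2:3][Br:6]>>[n+:4]1(c2ccc(cc2nc(c1)C[C@H]1OC(C)(C)O[C@@H]1C(OC)OC)[N+]([O-])=O)[CH2:3]C=C.[Br-:6]`. What sits on the reacting atoms? N4 is a ring nitrogen of the substrate, bonded to a ring carbon that bears one hydrogen and to a carbon shared with the benzene ring, and that benzene ring carries the nitro group. The side chain stands on the ring carbon next to the one bonded to N4. In the allyl bromide, C3 is a methylene carbon bonded to Br6 and to the vinyl group. In the product, N4 bears the allyl group and a positive formal charge, and bromide stands alone as the anion. The new bond N4-C3 forms, and C3-Br6 breaks. The drawing shows a halide displacement at carbon by a pyridine-type nitrogen.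

What has to be known before anyone quotes "the barrier"? Which kind of energy is meant, and from where is it counted? Any height for this step needs both answers. The convention comes before the number: gas-phase electronic energy is meant, measured from the separated molecules, unless said otherwise. A neural network potential named OrbMol v2 gave both geometries and energies.

How high, then, is the saddle point? The calculation returns a 31.6 kcal/mol barrier above the isolated molecules, in electronic energy. What happens when the vibrations enter? The treatment after Grimme gives each vibration an entropy between that of a harmonic oscillator and that of a free rotor, closer to the rotor the softer the vibration, while zero-point energy and enthalpy stay harmonic. Free energy (low modes after Grimme, 1 atm and 298 K) in place of electronic energy lifts the barrier counted from the isolated molecules by 13.9 kcal/mol. The step then carries a 45.5 kcal/mol barrier above the isolated molecules, in free energy. The path began from one initial conformer.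

One question remains open. From where is the barrier counted: from the isolated molecules, or from the pair that they form? From the two partners' complex the electronic barrier is 4.8 kcal/mol higher than from the separated molecules. The step then shows a 36.4 kcal/mol barrier above the complex of the two partners, in electronic energy. Next comes a 37.7 kcal/mol barrier above the complex of the two partners, in free energy. The potential approximates ωB97M-V/def2-TZVPD.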